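Study notes, start with what is drawn. The diene is `CO[c:5]1o[cH:4][cH:8][cH:2]1`: C5 carries the methoxy group and the ring oxygen, while C4 at the other end of the diene carries a hydrogen and the same ring oxygen. C2 sits next to C5 and C8 next to C4, each with one hydrogen. The aldehyde is `CCC[CH:9]=[O:6]`: C9 carries the propyl chain and a hydrogen, and it is double bonded to O6.

Either end of the diene can bond to either end of the carbonyl group, and that is the fork. On the meta paths C4-C9 and C5-O6 form, as in `CO[c:5]1o[cH:4][cH:8][cH:2]1.CCC[CH:9]=[O:6]>>CCC[C@H:9]1[C@@H:4]2O[C@@:5](OC)([CH:2]=[CH:8]2)[O:6]1`. On the ortho paths C5-C9 and C4-O6 form, as in `CO[c:5]1o[cH:4][cH:8][cH:2]1.CCC[CH:9]=[O:6]>>CCC[C@@H:9]1[C@@:5]2(OC)O[C@H:4]([CH:8]=[CH:2]2)[O:6]1`. In all four, C9-O6 drops to a single bond, C4-C8 and C2-C5 drop to single bonds, and C2-C8 rises to a double bond. Each regiochemistry comes in an endo and an exo form, with the propyl chain as the reference group. Four products result: endo meta `CCC[C@@H:9]1[O:6][C@:5]2(OC)[CH:2]=[CH:8][C@H:4]1O2`, exo meta `CCC[C@@H:9]1[O:6][C@@:5]2(OC)[CH:2]=[CH:8][C@@H:4]1O2`, endo ortho `CCC[C@H:9]1[O:6][C@H:4]2[CH:8]=[CH:2][C@:5]1(OC)O2` and exo ortho `CCC[C@H:9]1[O:6][C@@H:4]2[CH:8]=[CH:2][C@@:5]1(OC)O2`. On the meta side C5 ends up with three oxygens attached. On the ortho side C4 ends up with two oxygens, and C5 with two oxygens and the new bond to C9. Every one of the four transition states has a ring of six reacting atoms.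

From these structures the forecaster reasoned that the methoxy group on C5 would push the biggest occupied-orbital coefficient to C4. It reasoned that the aldehyde would hold its biggest empty-orbital coefficient on C9, and that pairing those two atoms would favour the meta paths. The forecaster thought that positive character building up on C5 would be stabilised by both of its oxygens. The forecaster expected that both ortho transition states would sit above both meta ones. Between the two meta paths the forecaster expected that endo would come slightly below exo, because the chain would gain dispersion contact with the diene. Between the two ortho paths the forecaster expected that exo would come below endo, because the chain would stand close to the methoxy group on C5.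

What follows is electronic energy at ωB97M-V/def2-TZVP on geometries from B3LYP-D3(BJ)/def2-SVP in the gas phase, with each barrier counted from the separated molecules, wherever nothing else is named. The blind forecast that the barriers would rise in the order the endo meta path, the exo meta path, the exo ortho path and the endo ortho path does not hold: in rising order of the barrier in electronic energy above the separated molecules at ωB97M-V/def2-TZVP//B3LYP-D3(BJ)/def2-SVP in the gas phase: the endo meta path, 16.5 kcal/mol, and the exo meta path, 16.8 kcal/mol, about the same; the endo ortho path, 26.7 kcal/mol; the exo ortho path, 28.9 kcal/mol.

Now the four transition states, one at a time. The bond orders are of Wiberg's kind, in the IAO basis, at B3LYP-D3(BJ)/def2-SVP. The endo meta saddle point shows lengths of 1.83 Å for C4-C9 and 2.15 Å for C5-O6 at the transition state of the endo meta path. In bond-order terms, C4-C9 has covered 65% of the way to its product bond order, and C5-O6 has covered 28% of the way to its product bond order. C4-C9 is further along than C5-O6 at the transition state of the endo meta path.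

Moving to the exo form of the same regiochemistry, the optimised structure has lengths of 1.83 Å for C4-C9 and 2.16 Å for C5-O6 at the transition state of the exo meta path. Here C4-C9 has covered 64% of the way to its product bond order, and C5-O6 has covered 28% of the way to its product bond order. At the transition state of the exo meta path, C5-O6 is less advanced than C4-C9.

On the ortho side the labels swap: C5-C9 and C4-O6 are the new bonds. The endo ortho saddle point has lengths of 1.91 Å for C5-C9 and 2.01 Å for C4-O6 at the transition state of the endo ortho path. For this one, C5-C9 has covered 59% of the way to its product bond order, and C4-O6 has covered 40% of the way to its product bond order. At the transition state of the endo ortho path, C4-O6 is less advanced than C5-C9. The exo ortho saddle point has lengths of 1.93 Å for C5-C9 and 1.97 Å for C4-O6 at the transition state of the exo ortho path. Bond by bond, C5-C9 has covered 58% of the way to its product bond order, and C4-O6 has covered 43% of the way to its product bond order. The transition state is central in all four paths.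

Back to the barriers, starting with the meta pair: the barrier in electronic energy above the separated molecules at ωB97M-V/def2-TZVP//B3LYP-D3(BJ)/def2-SVP in the gas phase of the endo meta path and that of the exo meta path lie 0.3 kcal/mol apart, which counts as about the same. The endo meta path and the exo meta path lie too close to name a winner. For the endo ortho path, the barrier in electronic energy above the separated molecules at ωB97M-V/def2-TZVP//B3LYP-D3(BJ)/def2-SVP in the gas phase of the endo ortho path lies 10.2 kcal/mol above that of the endo meta path. For the exo ortho path, the barrier in electronic energy above the separated molecules at ωB97M-V/def2-TZVP//B3LYP-D3(BJ)/def2-SVP in the gas phase of the exo ortho path lies 12.4 kcal/mol above that of the endo meta path. All four paths show a range of 12.4 kcal/mol between the lowest and the highest value of the barrier in electronic energy above the separated molecules at ωB97M-V/def2-TZVP//B3LYP-D3(BJ)/def2-SVP in the gas phase in the series.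

For later comparison, the geometry step carries its own barriers. Its numbers start with a 14.5 kcal/mol barrier in electronic energy above the separated molecules at B3LYP-D3(BJ)/def2-SVP in the gas phase on the endo meta path. Next comes a 14.7 kcal/mol barrier in electronic energy above the separated molecules at B3LYP-D3(BJ)/def2-SVP in the gas phase on the exo meta path. Beside it stands a 24.4 kcal/mol barrier in electronic energy above the separated molecules at B3LYP-D3(BJ)/def2-SVP in the gas phase on the endo ortho path. And there is a 27.0 kcal/mol barrier in electronic energy above the separated molecules at B3LYP-D3(BJ)/def2-SVP in the gas phase on the exo ortho path.

The calculation's reaction energies next. In rising order of the reaction energy in electronic energy between the separate, relaxed molecules of the two sides at ωB97M-V/def2-TZVP//B3LYP-D3(BJ)/def2-SVP in the gas phase: the exo meta path, -5.9 kcal/mol, and the endo meta path, -5.3 kcal/mol, about the same; the exo ortho path, -1.3 kcal/mol, and the endo ortho path, -0.7 kcal/mol, about the same. Does the reaction energy go along with the barrier here? Among the four paths, in every pair that differs in both, the lower barrier in electronic energy above the separated molecules at ωB97M-V/def2-TZVP//B3LYP-D3(BJ)/def2-SVP in the gas phase goes with the lower reaction energy between the separate, relaxed molecules of the two sides; in one further pair the barrier differs though the reaction energy does not.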